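In `COC(=O)CC(C)(C)[CH:1]=[O+:5][BH3-:8]>>COC(=O)CC(C)(C)[CH2:1][O:5][BH2:8]`, the H8-C1 bond has to be made and the B8-H8 bond has to be broken. As drawn, from left to right, this step is a hydride shift from boron to carbon in the Lewis adduct of a borane and a carbonyl compound.

The reactant is an aldehyde bound through its oxygen atom O5 to a borane. C1 is the aldehyde carbon. As drawn, C1 carries one hydrogen, a double bond to O5 and a quaternary carbon. That quaternary carbon bears two methyl groups and a methylene group, and the methylene group leads on to a methyl ester, whose carbonyl carbon stands three bonds from C1. O5 carries a positive formal charge and has two neighbours, C1 and B8. B8 carries a negative formal charge and holds, besides O5, three hydrogens, one of which is H8. The atoms C1, O5 and B8 form a chain with O5 in the middle, and H8 starts at the boron end of that chain.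

In this step H8 moves from B8 to C1. One bond forms, H8-C1, and one breaks, B8-H8. C1-O5 drops to a single bond. B8-O5 is drawn as a single bond on both sides. In the product C1 is a methylene carbon with two hydrogens, the former H8 among them, and it keeps O5 and the quaternary carbon as neighbours. O5 joins C1 and B8 through two single bonds and bears no formal charge. B8 bears no formal charge either, and it holds two hydrogens and O5. The product is an isomer of the reactant, and neither structure contains a ring. The ester group, the two methyl groups and the methylene group next to the ester stand unchanged on both sides of the arrow. The atoms that react are C1 and B8, with H8 passing between them and O5 linking them.

How far a bond has come means the share that it has made of its change in Wiberg bond order between the path's two ends; energies are electronic, at B3LYP-D3(BJ)/def2-SVP, in the gas phase, counted from the minimum at the reactant end of the path. The barrier comes to 16.3 kcal/mol, the reaction energy to -37.2 kcal/mol. At the saddle point H8-C1 measures 2.09 Å (bond order 0.06) and B8-H8 measures 1.24 Å (bond order 0.88). At the saddle point the two forming and breaking bonds have come 7% of their way on the mean; its class, 238 steps computed alike, has a median of 9%, with eight of ten from 5% to 13%: this step lies inside that span. These steps split at their median reaction energy, -37.7 kcal/mol: the more downhill half has its saddle points at a median of 11%, the other half at 8%: 3 points apart, the more downhill half the further along, but step by step the tie is weak (a correlation of -0.25 between reaction energy and progress; short of -0.50): in this class the two halves do not part clearly; this step is of the less downhill half. Three classes, computed alike and ordered by their median reaction energies, each with that median and, behind it, the median of how far the bonds have come at its saddle points: this step's class, 238 steps: -37.7 kcal/mol, 9%; an uncatalysed four-centre hydrosilylation of an imine, 48 steps: -28.6 kcal/mol, 46%; a [2,3] rearrangement of an allyl sulfinate to an allyl sulfone, 38 steps: +3.2 kcal/mol, 46%. A next step of this step's class has 4 points to allow for around the class's median: eight of ten or more of its steps keep within that. At the more reliable ωB97M-V/def2-TZVP the median reaction energy for the [2,3] rearrangement of an allyl sulfinate to an allyl sulfone would be about -11 kcal/mol in place of +3.2 kcal/mol, so over half of the steps counted for it are downhill, not uphill.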